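Right, structures first. The step is `C[C:5](C)([C-:3]=[NH2+:2])/[C:8](N)=C\N>>C[C:5](C)=[C:3](/[C:8](N)=C\N)[NH2:2]`. I read the left side. C5 is a quaternary carbon: it carries two methyl groups, C3 and C8. C3 sits next to it, bears a formal negative charge and has a double bond to N2. N2 carries two hydrogens and a formal positive charge. So the left side is neutral overall, with two opposite formal charges on neighbouring atoms. C8 is the other neighbour of C5. It bears an amino group and a double bond to a carbon that holds a second amino group.

Now the right side. C5 keeps its two methyl groups, and C8 has left it. C5 now has a double bond to C3. C3 carries N2, which is now a plain amino group, and it carries C8. The formal charges are gone. The amino group on C8, its double bond and the second amino group stand as drawn on the left. N2 stays on C3 on both sides.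

I list the changes. C3-C8 forms. C8-C5 breaks. C3-N2 drops to a single bond. C3-C5 rises to a double bond. So one bond forms, one breaks and two change order. C8 travels from C5 to its neighbour C3. At the transition state C3, C5 and C8 form a three-membered ring, and C3-N2 lies outside it.

Three things are open. Where on the path does the transition state lie? How high is the barrier? Do C3-C8 and C8-C5 change together or one after the other?

I fix my conventions now. What follows is electronic energy at B3LYP-D3(BJ)/def2-SVP in the gas phase wherever nothing else is named, with each barrier counted from the minimum at the reactant end of the path. Charges are IAO charges and bond orders are Wiberg bond orders in the IAO basis.

I follow two bonds along the path: C3-C8, the new one, and C8-C5, the old one. I stop on the climb and look at both. At 26% of the stretch of the path in which the bonds change the electronic energy at B3LYP-D3(BJ)/def2-SVP in the gas phase is 15.8 kcal/mol above the minimum at the reactant end of the path, with C3-C8 at 1.85 Å (bond order 0.36), C8-C5 at 1.62 Å (0.80).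

Next I go to the top of the climb. Where on the path does it lie? The transition state lies at 51% of the stretch of the path in which the bonds change, and judged by how far the bond changes have come, the transition state is central. At that point I look at the same two bonds again. At 51% of the stretch of the path in which the bonds change the electronic energy at B3LYP-D3(BJ)/def2-SVP in the gas phase is 24.3 kcal/mol above the minimum at the reactant end of the path, with C3-C8 at 1.63 Å (bond order 0.72), C8-C5 at 1.84 Å (0.50). At 51% of that stretch the path is not yet at its end: the energy there lies 65.1 kcal/mol above the minimum at the product end of the path. The step has a -40.8 kcal/mol reaction energy in electronic energy between the minima at the two ends of the path at B3LYP-D3(BJ)/def2-SVP in the gas phase.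

How high is the barrier? The calculation gives a barrier of 24.3 kcal/mol in electronic energy above the minimum at the reactant end of the path at B3LYP-D3(BJ)/def2-SVP in the gas phase. Beside that comes a barrier of 27.1 kcal/mol in electronic energy above the minimum at the reactant end of the path at ωB97M-V/def2-TZVP//B3LYP-D3(BJ)/def2-SVP in the gas phase.

One question remains: do the two bonds change together or one after the other? Along the path C3-C8 changes before C8-C5.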